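Every bond and the configuration at the stereocentre persist across this step, and start and end are drawn alike: `c1c(Cl)c(C)ccc1CCC(=O)[N:6]1[CH2:4][CH2:1][N:3](C(=O)[C@H]2Oc3ccccc3OC2)[CH2:5][CH2:2]1`. The motion is a piperazine ring moving out of its chair. Its atoms run N6-C2-C5-N3-C1-C4 and back to N6, and all of its carbons are methylene groups. N6 bears a propanoyl chain ending in a benzene ring with chlorine and methyl substituents, while N3 bears a carbonyl attached to the stereocentre of a benzodioxane unit. Each ring nitrogen is an amide nitrogen, and these acyl groups sit at opposite ends of the ring. Both geometries and energies stem from OrbMol v2, which is a neural network potential. The drawing leaves several matters open. What shape does the ring reach? What happens to the bond angles at each amide nitrogen along the way? What does the passage cost in energy, and how do the end points compare? A chair stands at the start and a boat-like form at the end. The sum of the three bond angles at N6 is about 360° in the chair, 356° at the transition state and about 360° in the boat-like form. At the transition state the angle sum at N3 comes to 360°; it is about 355° in the chair and about 360° in the boat-like form. The potential approximates ωB97M-V/def2-TZVPD. The energies belong to this same path. Barriers start from the starting minimum, as gas-phase electronic energy, save where noted. The passage crosses a saddle point 9.9 kcal/mol above the start in electronic energy and carries a free energy barrier of 9.3 kcal/mol at 298 K (low modes after Grimme). The path started from a single starting conformer. End minus start is 0.5 kcal/mol in electronic energy, too little to call one the lower. In free energy at 298 K, the end minus the start is 0.6 kcal/mol. This is the first leg of a ring inversion; the way on to the other chair was not computed.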